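Student: How does this step run, and what does its transition state look like: `[CH:5]#[N+:1][CH2-:8].CCC(=O)/[CH:9]=[CH:2]\C>>CCC(=O)[C@H:9]1[CH:5]=[N:1][CH2:8][C@H:2]1C`?

Tutor: The forecaster's first thought on seeing these structures was that a three-atom unit should add across a double bond and close a five-membered ring. As drawn, from left to right, this step is a 1,3-dipolar cycloaddition of a nitrile ylide to an alkene. Partner A is `[CH:5]#[N+:1][CH2-:8]`, which bears N1, C5 and C8, and partner B is `C/[CH:2]=[CH:9]\C(=O)CC`, which bears C2 and C9.

Let us read the drawing slowly before any number comes in. In partner A, N1 stands between C5 and C8, and C8 is a methylene end. In partner B, C9 and C2 are joined by the double bond. C9 bears the carbonyl group and C2 bears a methyl group. The two bonds that form are C5-C9 and C8-C2. The product as drawn holds a five-membered ring with a carbon-nitrogen double bond in it.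

Now follow the forecaster's reasoning from that drawing. The forecaster reasoned that the carbonyl group should draw electrons away through conjugation. It concluded that C2 should be the electrophilic site of the double bond. The forecaster judged, probably mistakenly, that C8 should be the most nucleophilic atom of the dipole (in a simple nitrile ylide that is usually the nitrile carbon, here C5). From this it expected C8 to reach toward C2 and expected C8-C2 to be the shorter of the two forming bonds at the transition state. C5-C9 was expected to lag, still long at that point. The forecaster reasoned that two new sigma bonds should pay amply for the pi bonding lost. It concluded that the transition state should lie early. For the barrier, the forecaster reasoned that the methyl group on C2 should add to the climb. It reasoned as well that a nitrile ylide should be reactive enough to keep that climb in check.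

So much for the drawing; now turn to the calculation. The path runs in one stage.

Take the saddle point on that path. The optimised structure has a C8-C2 distance of 2.35 Å at the transition state; the forecast of 2.25 Å for C8-C2 turned out 0.10 Å too short, which counts as a hit. Then look at the other new bond. It stands at a C5-C9 distance of 2.52 Å, and the forecast of 2.75 Å for C5-C9 turned out 0.23 Å too long. C8-C2 at the transition state, 2.35 Å, is shorter than C5-C9, 2.52 Å. Now compare the finished ring, where the calculation has a C5-C9 distance of 1.52 Å at the product end of the path and a C8-C2 distance of 1.55 Å.

Bond orders give you a second view of the same structure. The bond orders are of Wiberg's kind, in the IAO basis and the charges are IAO charges, at B3LYP-D3(BJ)/def2-SVP. At the saddle point you find a C5-C9 bond order of 0.18 at the transition state and a C8-C2 bond order of 0.29. The bonds already present in the two partners are worth reading beside them: the structure has a C9-C2 bond order of 1.57 and an N1-C8 bond order of 1.42. Counted as shares of the whole change, C5-C9 has covered 18% of the way to its product bond order, and C8-C2 has covered 29% of the way to its product bond order. The two forming bonds have made 24% of their change in bond order on average. How far along the path is the transition state, then? The blind forecast that the transition state would be early holds: the transition state is early.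

Next, follow the charge between the two molecules. Partner A has given up 0.15 e of charge at the transition state, and partner B has taken up 0.15 e of charge at the transition state. One atom from each partner makes this concrete. The computed structures show -0.23 e on C5 at the reactant end of the path and -0.10 e on C5 at the transition state. Across on the double bond, the same comparison shows -0.06 e on C2 at the reactant end of the path and -0.10 e on C2 at the transition state.

Energies come last, so let me fix how to read them. From here on, unless the sentence names something else, read every energy as electronic energy at ωB97M-V/def2-TZVP on geometries from B3LYP-D3(BJ)/def2-SVP in the gas phase and every barrier as measured from the complex of the two partners. The frontier orbitals open this part: partner A has the HOMO of partner A at -5.8 eV at B3LYP-D3(BJ)/def2-SVP, and partner B has the LUMO of partner B at -1.5 eV at B3LYP-D3(BJ)/def2-SVP. The gap from the HOMO of partner A to the LUMO of partner B at B3LYP-D3(BJ)/def2-SVP, 4.3 eV, is smaller than the gap from the HOMO of partner B to the LUMO of partner A at B3LYP-D3(BJ)/def2-SVP, 6.2 eV. The step as a whole carries a reaction energy of -67.9 kcal/mol at ωB97M-V/def2-TZVP//B3LYP-D3(BJ)/def2-SVP in the gas phase, in electronic energy, between the minima at the two ends of the path.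

Now for the price of reaching the saddle point. Each partner has to change its shape on the way there. The electronic distortion energy of partner A at B3LYP-D3(BJ)/def2-SVP in the gas phase, 11.2 kcal/mol, is larger than that of partner B, 6.0 kcal/mol. Set against those costs stands an electronic interaction energy of -14.5 kcal/mol between the two distorted partners at the transition state at B3LYP-D3(BJ)/def2-SVP in the gas phase. The 11.2 kcal/mol of electronic energy to distort partner A, the 6.0 kcal/mol of electronic energy to distort partner B and the electronic interaction energy of -14.5 kcal/mol between them add up to the barrier of 2.7 kcal/mol in electronic energy above the separated molecules at B3LYP-D3(BJ)/def2-SVP in the gas phase.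

That leaves the climb you asked about, counted from the complex. The calculation arrives at a 10.7 kcal/mol barrier at ωB97M-V/def2-TZVP//B3LYP-D3(BJ)/def2-SVP in the gas phase, in electronic energy, above the complex of the two partners; the blind forecast of 10.0 kcal/mol for the barrier in electronic energy above the complex of the two partners at ωB97M-V/def2-TZVP//B3LYP-D3(BJ)/def2-SVP in the gas phase turned out 0.7 kcal/mol too low, which counts as a hit.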